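Of the two new ring bonds in this step, which one has come further when the molecules stand at the top of the climb? The step as drawn is `O=[C:1]=[C:9](F)F.c1coc([C:7]#[CH:2])c1>>O=[C:1]1[C:9](F)(F)[CH:2]=[C:7]1c1ccco1`. The step drawn here, read from left to right, is a [2+2] cycloaddition of a ketene with an alkyne to a cyclobutenone. Partner A is `O=[C:1]=[C:9](F)F`, which bears C1 and C9, and partner B is `[CH:2]#[C:7]c1ccco1`, which bears C2 and C7.

Start with the atoms. C1 is the carbonyl carbon of partner A, and C9 is its neighbour, the carbon that bears both fluorines. In partner B, C7 is the alkyne carbon that bears the furan ring, and C2 is the alkyne carbon that bears the hydrogen. Two bonds form, C9-C2 and C1-C7, and a four-membered ring closes. C9-C1 drops to a single bond. C7-C2 is drawn triple on the left and double on the right. Do the two new bonds grow evenly, or does one of them set the pace? And which partner gives electrons to the other?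

Take the electrons to begin with. The gap from the HOMO of partner B to the LUMO of partner A at B3LYP-D3(BJ)/def2-SVP, 3.4 eV, is smaller than the gap from the HOMO of partner A to the LUMO of partner B at B3LYP-D3(BJ)/def2-SVP, 5.7 eV. The charges are IAO charges and the bond orders are of Wiberg's kind, in the IAO basis, at B3LYP-D3(BJ)/def2-SVP. The carbonyl carbon carries 0.33 e on C1 at the reactant end of the path, then 0.28 e on C1 at the transition state. On the alkyne, the carbon that bears the hydrogen carries -0.19 e on C2 at the reactant end of the path, then -0.13 e on C2 at the transition state.

Now the saddle point itself. The optimised structure has lengths of 2.71 Å for C9-C2 and 1.95 Å for C1-C7. In the ring of the product, the same two bonds stand as C9-C2 at 1.51 Å at the product end of the path and C1-C7 at 1.51 Å.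

How far has each bond come in terms of bonding? The calculation finds a bond order of 0.12 for C9-C2 at the transition state and a bond order of 0.35 for C1-C7. C9-C2 has covered 12% of the way to its product bond order, and C1-C7 has covered 36% of the way to its product bond order. The two old multiple bonds still show a bond order of 1.43 for C9-C1 and a bond order of 2.35 for C7-C2. Along the path C9-C2 lags behind C1-C7. The path runs in two stages through a single transition state, with no minimum between them. Where on the way from reactants to product does this point lie? The transition state is early.

That leaves the energy. Here the level is ωB97M-V/def2-TZVP//B3LYP-D3(BJ)/def2-SVP in the gas phase, energies are told in free energy (low modes after Grimme, 1 M) and a barrier is measured from the complex of the two partners, save where something else is named. How high is the climb? The calculation arrives at a barrier that comes to 15.8 kcal/mol in free energy (low modes after Grimme, 1 M) above the complex of the two partners at ωB97M-V/def2-TZVP//B3LYP-D3(BJ)/def2-SVP in the gas phase. Where does the step end? It ends with a reaction energy that comes to -63.7 kcal/mol in free energy (low modes after Grimme, 1 M) between the minima at the two ends of the path at ωB97M-V/def2-TZVP//B3LYP-D3(BJ)/def2-SVP in the gas phase.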